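`C[C:2](=[CH2:1])/[CH:8]=[CH:3]/Cl.O=[N+]([O-])[C:4]#[C:6]C(F)(F)F>>C[C:2]1=[CH:8][C@@H:3](Cl)[C:6](C(F)(F)F)=[C:4]([N+](=O)[O-])[CH2:1]1`

`CC(=O)O/[CH:3]=[CH:8]/[C:2](C)=[CH2:1].O=[N+]([O-])[C:4]#[C:6]C(F)(F)F>>CC(=O)O[C@H:3]1[CH:8]=[C:2](C)[CH2:1][C:4]([N+](=O)[O-])=[C:6]1C(F)(F)F`

Read from left to right, both reactions drawn here are of one class: each is a Diels-Alder reaction with an alkyne as the dienophile.

The alkyne is the same in the chloro member and the acetoxy member: its triple bond is C4-C6, with a nitro group on C4 and a trifluoromethyl group on C6. The diene skeleton is shared as well, a chain of four carbons in the sequence C1, C2, C8, C3, with double bonds C1-C2 and C8-C3. C1 is a terminal methylene, C2 carries a methyl group, and C8 carries one hydrogen. C3, the other end of the diene, carries one hydrogen and the group that varies.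

In both reactions two bonds form, C1-C4 and C3-C6, and no bond breaks. C2-C8 rises to a double bond, while C1-C2 and C8-C3 each drop to a single bond. C4-C6, triple in the alkyne, is double in the product.

The one changed group is a chlorine atom in the chloro member and an acetoxy group, joined through its ester oxygen, in the acetoxy member. In each it sits directly on C3, an atom that gains a bond. Each product is a six-membered carbon ring, running C1, C2, C8, C3, C6, C4, with C3 drawn as a stereocentre that still bears the changed group.

The zero of both barriers is the separated molecules; gaps of 1.0 kcal/mol or less are left uncalled; all barriers here are electronic energies in the gas phase; the geometries come from B3LYP-D3(BJ)/def2-SVP for both levels.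

For the chloro member the barrier at M06-2X/def2-TZVP is 10.4 kcal/mol, for the acetoxy member it is 7.1 kcal/mol: the two lie 3.3 kcal/mol apart, and the acetoxy member has the lower barrier.

The barriers at ωB97M-V/def2-TZVP are 10.4 kcal/mol for the chloro member and 6.7 kcal/mol for the acetoxy member, a gap of 3.7 kcal/mol with the acetoxy member as the lower.

Going from M06-2X/def2-TZVP to ωB97M-V/def2-TZVP, the barrier of the chloro member moves by 0.0 kcal/mol, that of the acetoxy member by -0.4 kcal/mol; the gap, the acetoxy member's barrier less the chloro member's, goes from -3.3 kcal/mol to -3.7 kcal/mol: a move of 0.4 kcal/mol.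

With 248 pairs of 278 reactions of this class counted, the median size of a barrier's move is 0.4 kcal/mol, that of a gap's move 0.2 kcal/mol; 0.4 kcal/mol or less is the move of eight gaps in ten; the order that is called at M06-2X/def2-TZVP, in 150 pairs, stands at ωB97M-V/def2-TZVP in 142, is turned round in none and is too close to call in 8; the class's count takes in this pair too.

Where a further pair of the class comes in, the gap at M06-2X/def2-TZVP carries over to ωB97M-V/def2-TZVP as it is, within 0.4 kcal/mol in eight cases of ten; a single barrier is another matter: its median move, 0.4 kcal/mol, is at least twice the gap's, 0.2 kcal/mol; none of these numbers says how accurate either level is.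

Here the gap moves by 0.4 kcal/mol, which is within the allowance of 0.4 kcal/mol; the acetoxy member has the lower barrier at M06-2X/def2-TZVP and at ωB97M-V/def2-TZVP alike: the order holds.

How often such an estimate holds was counted on some computed cases of the class; for further cases it may hold less often.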